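Question: how high is the barrier of `C[CH-:9]/[NH+:1]=[CH:4]\C#N.C[CH3:5]>>C[CH:9]([NH:1][CH2:4]C#N)[CH2:5]C`, and what margin belongs on a further step of the same sort?

C9-C5 and C4-H5 have to be made, and C5-H5 has to be broken. Sorted by what happens to the bonds, this step stands with steps that start from two molecules, from a public data set, recomputed at one level, in which likewise a carbon-carbon bond forms, a carbon-hydrogen bond forms, a carbon-hydrogen bond breaks and a carbon-nitrogen double bond becomes a single bond. The class takes in which changing bonds share an atom and leaves out all else in a structure; in size the members go up to 10 non-hydrogen atoms.

The cyano-bearing molecule is an open chain that runs from a methyl group through C9, N1 and C4 to the cyano group. C9 bears the methyl group and one hydrogen and carries a formal negative charge. N1 bears one hydrogen and carries a formal positive charge; a single bond joins it to C9 and a double bond joins it to C4. C4 bears one hydrogen and the cyano group. The other molecule is ethane: C5 is one of its two carbons, and H5 is one of the three hydrogens on C5. Two bonds form and one breaks, and the two molecules become one neutral secondary amine. In that product, C9 bears a new ethyl group, attached through C5, beside its methyl group, its hydrogen and N1, and it has lost its formal charge. C5 now bears two hydrogens, a methyl group and C9. C4 now bears two hydrogens, the former H5 being the new one, beside the cyano group and N1. N1 is neutral, with single bonds to C9 and C4.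

In this class two molecules meet at the saddle point; level, geometries and harmonic frequencies: B3LYP-D3(BJ)/def2-SVP; ideal gases, 298.15 K, 1 atm each; barriers count from the separated molecules. A Gibbs free energy of activation adds to the electronic barrier the changes in zero-point energy, thermal enthalpy and, times minus the temperature, entropy. This step's barrier goes from 37.7 kcal/mol in electronic energy to 47.1 kcal/mol in free energy: by +9.4 kcal/mol. Taken alone the entropy term amounts to +11.3 kcal/mol; joining two freely moving molecules into one unit at the saddle point trades translation and rotation for vibration. Over 64 counted steps of the class: a median correction of +9.7 kcal/mol, +8.0 kcal/mol to +11.4 kcal/mol for four in five; this step's correction lies inside that range. With only the electronic barrier of a further step in hand: add 9.7 kcal/mol, keep 1.7 kcal/mol as margin; at least four of five counted steps lay inside. Checked on this step itself: 47.4 kcal/mol from the rule, 47.1 kcal/mol from the calculation, a distance of 0.3 kcal/mol, inside the margin.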